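`O=C(C(F)(F)F)[C@@H:10]1[CH2:5][C@@H:4]2[CH:3]=[CH:2][C@H:8]1[CH:9]=[CH:1]2`

Both reactions start from the same bicyclic skeleton and take it apart in the same way: C4-C5 and C8-C10 break, the atoms C1, C2, C3, C4, C8 and C9 leave as benzene, and C10 and C5 stay joined as an alkene, with C10-C5 rising to a double bond. For the trifluoroacetyl member the labelled step is written `O=C(C(F)(F)F)[C@@H:10]1[CH2:5][C@@H:4]2[CH:3]=[CH:2][C@H:8]1[CH:9]=[CH:1]2>>O=C(C(F)(F)F)[CH:10]=[CH2:5].[cH:4]1[cH:3][cH:2][cH:8][cH:9][cH:1]1`. The one difference is the group on C10: a trifluoroacetyl group in `O=C([C@@H:10]1[CH2:5][C@H:4]2[CH:1]=[CH:9][C@@H:8]1[CH:2]=[CH:3]2)C(F)(F)F`, a 3-chlorophenyl group in `Clc1cccc([C@H:10]2[CH2:5][C@H:4]3[CH:3]=[CH:2][C@@H:8]2[CH:9]=[CH:1]3)c1`. Each group ends up on the alkene, giving `[CH2:5]=[CH:10]C(=O)C(F)(F)F` in one reaction and `[CH2:5]=[CH:10]c1cccc(Cl)c1` in the other. The changed group therefore stands directly on a reacting atom, an end of the breaking bond C8-C10. C5, an end of the other breaking bond, is bonded directly to C10.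

What does this one change do to the barrier, and what does it do to each of the two breaking bonds at the transition state? Barriers are counted from the reactant at its lowest located minimum; unless something else is named they are given in electronic energy, in the gas phase, at ωB97M-V/def2-TZVP//B3LYP-D3(BJ)/def2-SVP. On that footing, from the trifluoroacetyl member to the 3-chlorophenyl member the barrier in electronic energy above the reactant at its lowest located minimum at ωB97M-V/def2-TZVP//B3LYP-D3(BJ)/def2-SVP in the gas phase goes up by 5.0 kcal/mol, from 26.8 kcal/mol to 31.8 kcal/mol.

The two transition states can now be taken one bond at a time. C8-C10 ends at the carbon that bears the group. How long is this bond at each transition state? C8-C10 at the transition state of the trifluoroacetyl member, 2.38 Å, is longer than that bond at the transition state of the 3-chlorophenyl member, 2.27 Å. To follow the progress of a breaking bond, a second measure is useful, and the bond orders are of Wiberg's kind, in the IAO basis, at B3LYP-D3(BJ)/def2-SVP. By this measure, the share of its change in bond order that C8-C10 has made at the transition state of the trifluoroacetyl member, 66%, is larger than that at the transition state of the 3-chlorophenyl member, 59%.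

Then comes C4-C5, whose end C5 is attached to the carbon bearing the group. How long is it, and what share of its change has it made? C4-C5 at the transition state of the trifluoroacetyl member, 1.81 Å, is shorter than that bond at the transition state of the 3-chlorophenyl member, 1.94 Å, and the share of its change in bond order that C4-C5 has made at the transition state of the trifluoroacetyl member, 32%, is smaller than that at the transition state of the 3-chlorophenyl member, 40%.

Within each member the two breaking bonds can also be set against each other. At the transition state of the trifluoroacetyl member, C4-C5 is less advanced than C8-C10, and at the transition state of the 3-chlorophenyl member, C8-C10 is further along than C4-C5. As for the place along the path, the transition state is central in both members.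

Where does each step end, once benzene and the alkene have separated? The reaction energy in electronic energy between the separate, relaxed molecules of the two sides at ωB97M-V/def2-TZVP//B3LYP-D3(BJ)/def2-SVP in the gas phase for the trifluoroacetyl member, -0.7 kcal/mol, is higher than that for the 3-chlorophenyl member, -2.7 kcal/mol.

The barriers can also be read with the method used for the geometries. The barrier in electronic energy above the reactant at its lowest located minimum at B3LYP-D3(BJ)/def2-SVP in the gas phase for the 3-chlorophenyl member, 23.6 kcal/mol, is higher than that for the trifluoroacetyl member, 18.2 kcal/mol.

And the C4-C5 distance at the transition state, does it go along with the barrier here?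

In this pair the lower barrier in electronic energy above the reactant at its lowest located minimum at ωB97M-V/def2-TZVP//B3LYP-D3(BJ)/def2-SVP in the gas phase goes with the shorter C4-C5 distance at the transition state.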